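Start with the bonds that have to be made and broken, labelled in this drawing: `C/[N:7]=[N+:9](\C)[N-:1]c1cc(F)cc(F)c1.Br[C:8]#[CH:2]>>C[N:7]1[N:9](C)[N:1](c2cc(F)cc(F)c2)[C:8](Br)=[CH:2]1`. The step drawn here, read from left to right, is a 1,3-dipolar cycloaddition of an azimine to an alkyne.

Two new bonds have to be made: N7-C2 and N1-C8. Nothing leaves: every atom of both molecules stays in the product. N7-N9, a double bond in the azimine, drops to a single bond, and the triple bond C2-C8 becomes a double bond.

The azimine `C/[N:7]=[N+:9](\C)[N-:1]c1cc(F)cc(F)c1` is an open chain of three nitrogens: N7, N9 and N1. N7 carries a methyl group and is doubly bonded to N9. N9, the middle nitrogen, carries another methyl group and the formal positive charge. N1, at the far end, carries the formal negative charge and the aryl group, a phenyl ring with a fluorine on each of its two meta positions. The reacting ends of the chain are N7 and N1, and the middle nitrogen N9 takes on no new bond.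

The alkyne `[CH:2]#[C:8]Br` is bromoacetylene. C8 carries the bromine and C2 carries the hydrogen, so its two ends differ. The drawing pairs the ends in one way: N7, the methyl end of the chain, goes to C2, the hydrogen end of the alkyne, and N1, the aryl end, goes to C8, the bromine end.

What is new in the product `C[N:7]1[CH:2]=[C:8](Br)[N:1](c2cc(F)cc(F)c2)[N:9]1C` is a five-membered ring of three nitrogens and two carbons, drawn with no formal charges. Bromine and the aryl group stand on neighbouring ring atoms, C8 and N1, and the two methyl groups on neighbouring N7 and N9.

Barriers from the separated molecules, in electronic energy, in the gas phase, on geometries optimised at B3LYP-D3(BJ)/def2-SVP. From B3LYP/def2-SVP to B3LYP-D3(BJ)/def2-SVP this step's barrier goes from 20.5 kcal/mol to 10.9 kcal/mol: by -9.6 kcal/mol. The class's own record, 255 steps computed alike: a median move of -8.8 kcal/mol, eight of ten from -10.2 kcal/mol to -7.4 kcal/mol: this step lies inside that span. For a next step of this class computed alike: add the class's median to the barrier at B3LYP/def2-SVP and allow for 1.4 kcal/mol: so near the sum came to the barrier at B3LYP-D3(BJ)/def2-SVP in eight of ten or more of these steps. For this step the sum is 11.7 kcal/mol and the barrier at B3LYP-D3(BJ)/def2-SVP 10.9 kcal/mol: 0.8 kcal/mol apart, within the allowance.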